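Which bonds change in the step `C[C:2](C)=[O+:4][O-:1].CC(C)(CC#N)[SH:5]>>CC(C)(CC#N)[S:5][C:2](C)(C)[O:4][OH:1]`, and how high is its barrier? Partner A is `C[C:2](C)=[O+:4][O-:1]`, which bears O1, C2 and O4, and partner B is `CC(C)([SH:5])CC#N`, which bears H5 and S5. The frontier orbitals of the two come first. Partner A has the HOMO of partner A at -6.0 eV at B3LYP-D3(BJ)/def2-SVP and the LUMO of partner A at -1.6 eV at B3LYP-D3(BJ)/def2-SVP. Partner B has the HOMO of partner B at -6.8 eV at B3LYP-D3(BJ)/def2-SVP and the LUMO of partner B at -0.2 eV at B3LYP-D3(BJ)/def2-SVP. Which filled orbital faces which empty one across the narrower gap? The gap from the HOMO of partner B to the LUMO of partner A at B3LYP-D3(BJ)/def2-SVP, 5.2 eV, is smaller than the gap from the HOMO of partner A to the LUMO of partner B at B3LYP-D3(BJ)/def2-SVP, 5.8 eV.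

As drawn, from left to right, this step is an addition of the S-H bond of a single thiol molecule across a carbonyl oxide, computed in the gas phase. Now the drawn structures. In partner A, C2 carries two methyl groups and is doubly bonded to O4, and O4 is bonded to the terminal O1. In partner B, S5 carries H5 and is bonded to a carbon that bears two methyl groups and a methylene with the cyano group. The product `CC(C)(CC#N)[S:5][C:2](C)(C)[O:4][OH:1]` has S5 and O4 both on C2 and the former H5 on O1. Two bonds form, C2-S5 and O1-H5, one breaks, S5-H5, and C2-O4 drops to a single bond. Does the hydrogen leave S5 in the same event that brings S5 to C2? How long are the three bonds at the transition state, and how far has each come?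

The optimised saddle point has lengths of 2.71 Å for C2-S5 and 1.41 Å for O1-H5 and 1.52 Å for S5-H5 at the transition state. The ends of the path serve as yardsticks, with an S5-H5 distance of 1.37 Å at the reactant end of the path, a C2-S5 distance of 1.88 Å at the product end of the path and an O1-H5 distance of 0.98 Å. Charges are IAO charges and bond orders are Wiberg bond orders in the IAO basis, at B3LYP-D3(BJ)/def2-SVP. The three bonds carry a C2-S5 bond order of 0.24 at the transition state, an O1-H5 bond order of 0.30 and an S5-H5 bond order of 0.66. Beside them stands a C2-O4 bond order of 1.38. As for progress, C2-S5 has made 25% of its change in bond order, O1-H5 has made 31% of its change in bond order and S5-H5 has made 29% of its change in bond order. Where between reactant and product does this saddle point lie? The transition state is early. For the hydrogen, along the path O1-H5 and S5-H5 change together, and the path has a single stage. Which partner gives up charge? Partner A has given up 0.05 e of charge at the transition state, and partner B has taken up 0.05 e of charge at the transition state.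

Only now comes the height of the step. Energies are given in free energy (harmonic, 1 M) at ωB97M-V/def2-TZVP//B3LYP-D3(BJ)/def2-SVP in the gas phase and a barrier is counted from the separated molecules, unless something else is named. The calculation gives an 8.0 kcal/mol barrier at ωB97M-V/def2-TZVP//B3LYP-D3(BJ)/def2-SVP in the gas phase, in free energy (harmonic, 1 M), above the separated molecules. Where does the step end? The computed balance of the two sides is a -23.3 kcal/mol reaction energy at ωB97M-V/def2-TZVP//B3LYP-D3(BJ)/def2-SVP in the gas phase, in free energy (harmonic, 1 M), between the separate, relaxed molecules of the two sides.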